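The ring of atoms in which the bonds change belongs to this reaction: `C[CH2:2][C:1](C)(N)[CH:3]=O>>C/[CH:2]=[C:1](/C)N.O=[CH2:3]`.

A carbon-hydrogen bond forms, a carbon-carbon bond breaks, a carbon-hydrogen bond breaks and a carbon-carbon single bond becomes a double bond: this step and the other members of its class, steps that start from one molecule, taken from two public data sets and computed anew, share this pattern of bonds.

Of a structure only the changing bonds, and which of them have an atom in common, decide on membership; 10 non-hydrogen atoms is the largest member's size.

Which atoms make up that ring? At the saddle point the reacting atoms form a ring of four atoms: C1, C2, H2 and C3.

What is the starting molecule? It is one open-chain amino aldehyde, `C[CH2:2][C:1](C)(N)[CH:3]=O`. C1 is a carbon with four non-hydrogen neighbours: a methyl group, an amino group, the methylene carbon C2 and the aldehyde carbon C3.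

What do the other two reacting carbons bear? C2 carries a methyl group and two hydrogens, and H2 is one of these. C3 carries a doubly bonded oxygen and one hydrogen.

Which bonds change? C2-H2 breaks and C3-H2 forms. C1-C3 breaks, and C1-C2 rises to a double bond.

What comes out? The one molecule gives two. The first is the enamine `C/[CH:2]=[C:1](/C)N`, whose new feature is the double bond C1-C2; C1 there bears a methyl group and the amino group, and C2 bears a methyl group and one hydrogen. The second is formaldehyde, `[CH2:3]=O`, in which C3 bears its oxygen and two hydrogens, one of them the former H2.

In this class one molecule passes through the saddle point; its barriers here are measured from the minimum at the reactant end of the path, at B3LYP-D3(BJ)/def2-SVP, on that level's own geometries and harmonic frequencies, the gas ideal at 1 atm, 298.15 K. Three terms lead from the electronic barrier to the free energy of activation: zero-point energy, thermal enthalpy, and minus the temperature times the entropy, each as a change. In electronic energy the barrier is 72.6 kcal/mol, in free energy 69.2 kcal/mol: this step's correction comes to -3.4 kcal/mol. 270 of this class's steps give a median correction of -3.1 kcal/mol; their middle four fifths span -6.1 kcal/mol to -2.0 kcal/mol; the step told here lies inside that range. With 3.1 kcal/mol taken off, the electronic barrier met the barrier in free energy within 3.0 kcal/mol in at least four of five counted steps; the same serves for a further step of the class. What the median correction gives here, 69.5 kcal/mol, misses the computed 69.2 kcal/mol by 0.3 kcal/mol: inside the margin.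

How often such an estimate holds was counted on some computed cases of the class; for further cases it may hold less often.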